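Take nothing on trust, and start with the bonds that have to be made and broken in `CCC[C:6]([N-:9][N+:2]#[C:3]C)=[O:7]>>CCC[c:6]1[n:9][n:2][c:3](C)[o:7]1`. C3-O7 has to be made, and as drawn no link between two atoms is broken outright. As drawn, from left to right, this step is a ring closure of an N-acyl nitrile imine to a 1,3,4-oxadiazole.

Check the drawing atom by atom. C3 carries the methyl group and stands in a triple bond to N2, which bears the formal plus charge. N2 is joined to N9, which bears the formal minus charge. N9 is joined to C6, and C6 carries the propyl chain and a double bond to O7. The open chain therefore runs O7, C6, N9, N2, C3, and joining its two ends closes a five-membered ring. The drawn ring holds one oxygen and two nitrogens, and the formal charges are gone. The methyl group stays on C3 and the propyl chain stays on C6. O7 links those two ring carbons, and the two nitrogens remain bonded to each other. In that ring C6-O7 drops to a single bond and N9-C6 rises to a double bond. C3-N2 is drawn triple in the reactant and is a ring bond in the product.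

Distances and energies have to come from the calculation. By bond order is meant the Wiberg bond order in the IAO basis, by charge the IAO charge. The level is B3LYP-D3(BJ)/def2-SVP in the gas phase and the energies are given in electronic energy, unless something else is named; a barrier is counted from the minimum at the reactant end of the path.

Look at C3 and O7. How far apart do they stand at the near end of the stretch, and at what energy? At 1% of the stretch of the path in which the bonds change the electronic energy at B3LYP-D3(BJ)/def2-SVP in the gas phase is 5.7 kcal/mol above the minimum at the reactant end of the path, with C3-O7 at 2.58 Å (bond order 0.10).

A sceptic wants the saddle point pinned down next. Where does the transition state lie? The transition state comes at 25% of the stretch of the path in which the bonds change. How high is that point? The climb comes out as a barrier of 6.7 kcal/mol in electronic energy above the minimum at the reactant end of the path at B3LYP-D3(BJ)/def2-SVP in the gas phase. Beside it stands a barrier of 4.5 kcal/mol in electronic energy above the minimum at the reactant end of the path at ωB97M-V/def2-TZVP//B3LYP-D3(BJ)/def2-SVP in the gas phase.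

And how far has the bond change come at that saddle point? Judged by how far the bond change has come at the transition state, 15% (under 40% early, over 60% late), the transition state is early; the per cent of the stretch says where it lies on the way, which is another measure.

Now return to the bond that has to be made. What length and bond order does C3-O7 have further along the stretch? At 48% of the stretch of the path in which the bonds change the electronic energy at B3LYP-D3(BJ)/def2-SVP in the gas phase is 4.5 kcal/mol above the minimum at the reactant end of the path, with C3-O7 at 2.07 Å (bond order 0.40). At 48% of that stretch the path is not yet at its end: the energy there lies 37.0 kcal/mol above the minimum at the product end of the path. The calculation finds a -32.5 kcal/mol reaction energy in electronic energy between the minima at the two ends of the path at B3LYP-D3(BJ)/def2-SVP in the gas phase. On the same geometries the more reliable ωB97M-V/def2-TZVP gives this step a reaction energy of -41.2 kcal/mol.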